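`[H]/N=[C:2](/C)[C:6](=C)[C:1](N)=[O:8]`

Student: If I quote a barrier for this rearrangement, how much does the number depend on the level at which it is evaluated?

Tutor: Begin with the bonds. C2-O8 forms and C6-C2 breaks. These two changes are the whole step as far as connectivity goes. The reactant is `[H]/N=[C:2](/C)[C:6](=C)[C:1](N)=[O:8]`. In it the imine carbon C2, which bears a methyl group, is bonded to C6, and C6 carries a terminal methylene group and the amide carbon C1. The oxygen O8 is double-bonded to C1. The product is `[H]/N=[C:2](/C)[O:8][C:1](N)=[C:6]=C`. Here C2 sits on O8, so the imine unit has moved from carbon to oxygen. C1-O8 drops to a single bond, and C1-C6 rises to a double bond, which leaves C6 with two double bonds, one on each side.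

The atoms involved are C2, C6, C1 and O8. At the saddle point these four reacting atoms form a ring of four atoms.

Now the questions. How high is the climb to that saddle point? How many kcal/mol does the answer move when the geometries are kept and only the level of the energy is changed? What does the dispersion term do to it?

A convention is needed before any energy appears: the level is B3LYP-D3(BJ)/def2-SVP in the gas phase and the energies are given in electronic energy, unless something else is named; a barrier is counted from the minimum at the reactant end of the path. The saddle point and the minima on both sides were optimised there, and every other level is a single point on those structures.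

For the barriers, the calculation finds that on the geometries optimised at B3LYP-D3(BJ)/def2-SVP, the saddle point's and those of the minima on both sides, the barrier in electronic energy above the minimum at the reactant end of the path in the gas phase comes to 72.3 kcal/mol at B3LYP/def2-SVP, 75.8 kcal/mol at M06-2X/def2-TZVP, 75.1 kcal/mol at ωB97M-V/def2-TZVP and 72.9 kcal/mol at B3LYP-D3(BJ)/def2-SVP.

The reaction energies come next, in the same order of levels. The calculation gives a reaction energy of 38.4 kcal/mol in electronic energy between the minima at the two ends of the path at B3LYP/def2-SVP//B3LYP-D3(BJ)/def2-SVP in the gas phase. With the second functional it gives a reaction energy of 37.5 kcal/mol in electronic energy between the minima at the two ends of the path at M06-2X/def2-TZVP//B3LYP-D3(BJ)/def2-SVP in the gas phase. The third gives a reaction energy of 40.1 kcal/mol in electronic energy between the minima at the two ends of the path at ωB97M-V/def2-TZVP//B3LYP-D3(BJ)/def2-SVP in the gas phase. The level of the geometries itself gives a reaction energy of 39.9 kcal/mol in electronic energy between the minima at the two ends of the path at B3LYP-D3(BJ)/def2-SVP in the gas phase.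

Now the shifts of the barrier against the geometries' own level. As for the dispersion term, at B3LYP-D3(BJ)/def2-SVP, in electronic energy, the D3(BJ) dispersion term moves the barrier, counted from the minimum at the reactant end of the path, by 0.6 kcal/mol, which counts as about the same. Next, going from B3LYP-D3(BJ)/def2-SVP to M06-2X/def2-TZVP//B3LYP-D3(BJ)/def2-SVP, in electronic energy in the gas phase, raises the barrier, counted from the minimum at the reactant end of the path, by 2.9 kcal/mol. Finally, going from B3LYP-D3(BJ)/def2-SVP to ωB97M-V/def2-TZVP//B3LYP-D3(BJ)/def2-SVP, in electronic energy in the gas phase, raises the barrier, counted from the minimum at the reactant end of the path, by 2.2 kcal/mol.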